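Which bonds change in this step, in what sequence, and how high is its barrier?

The reaction as drawn is `CC(C)O[CH:5]=[CH2:10].FC(F)(F)[C:8](=[O:1])[O:6][OH:9]>>CC(C)O[C@@H:5]1[CH2:10][O:9]1.FC(F)(F)[C:8]([OH:1])=[O:6]`. On the left, C5 bears the isopropoxy group and is joined by the double bond to the methylene end C10. In the other partner, C8 bears the trifluoromethyl group, the carbonyl oxygen O1 and O6. O6 is joined to O9, and O9 carries H9. The step drawn here, read from left to right, is an epoxidation of an alkene by a peracid (the Prilezhaev reaction). As drawn, C10-O9, C5-O9 and H9-O1 form, while O9-H9 and O9-O6 break.

From these structures the forecaster reasoned that the isopropoxy group on C5 would push electron density onto C10. It reasoned that the trifluoromethyl group would make O9 strongly electrophilic. The forecaster concluded that so nucleophilic an alkene and so electrophilic an oxidant should react with ease. The forecaster expected C10-O9 to change ahead of H9-O1. It reasoned that H9 would still sit on O9 at the transition state and would reach O1 only on the descent. The forecaster expected an early transition state from so reactive a pair and so exothermic an outcome. The forecaster pictured a path in two stages through a single transition state: ring closure with cleavage of O9-O6, and then the proton shift to O1.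

Now to the path. Unless something else is named, barriers are counted from the complex of the two partners and given in electronic energy, in the gas phase, at B3LYP-D3(BJ)/def2-SVP. Throughout, bond orders are Wiberg bond orders in the IAO basis.

Attention goes to O9 and its contacts: the point at 1% of the stretch of the path in which the bonds change has an electronic energy at B3LYP-D3(BJ)/def2-SVP in the gas phase of 8.6 kcal/mol above the complex of the two partners, with 2.48 Å for C10-O9 (bond order 0.07), 2.56 Å for C5-O9 (0.04), 1.89 Å for H9-O1 (0.06), 0.99 Å for O9-H9 (0.78), 1.51 Å for O9-O6 (0.87).

Where does the transition state lie? 21% of the stretch of the path in which the bonds change lies before the transition state. The blind forecast that the transition state would be early holds: the several forming and breaking bonds have made 19% of their change in bond order at the transition state, on average: by that measure (under 40% early, over 60% late) it is early; where it lies on the way, in per cent of the stretch, is another measure.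

How high is the barrier? The calculation gives a barrier of 18.9 kcal/mol at ωB97M-V/def2-TZVP//B3LYP-D3(BJ)/def2-SVP in the gas phase, in electronic energy, above the complex of the two partners. On the path itself the optimised structures have a barrier of 12.0 kcal/mol at B3LYP-D3(BJ)/def2-SVP in the gas phase, in electronic energy, above the complex of the two partners. The blind forecast of 7.0 kcal/mol for the barrier in electronic energy above the complex of the two partners at B3LYP-D3(BJ)/def2-SVP in the gas phase proved 5.0 kcal/mol too low.

Do the bonds change together or one after the other? The blind forecast that C10-O9 would change before H9-O1 along the path holds: along the path C10-O9 changes before H9-O1. O9-O6 has made half of its change by 28% of the stretch of the path in which the bonds change. C10-O9 has made half of its change by 35% of that stretch. C5-O9 has made half of its change by 72% of that stretch. For the hydrogen, H9-O1 has made half of its change by 88% of that stretch, and O9-H9 has made half of its change by 89% of that stretch. Along the path H9-O1 and O9-H9 change together. The forecast that ring closure would come with the cleavage of O9-O6 does not hold: C5-O9 forms much later, nearer the proton shift.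

How many stages does the path have? The blind forecast that the path would run in two stages holds: the path runs in two stages through a single transition state, with no minimum between them.

H9 is the atom to watch now: the point at 99% of the stretch of the path in which the bonds change has an electronic energy at B3LYP-D3(BJ)/def2-SVP in the gas phase of 38.7 kcal/mol below the complex of the two partners, with 1.41 Å for C10-O9 (bond order 0.95), 1.68 Å for C5-O9 (0.70), 1.02 Å for H9-O1 (0.67), 1.58 Å for O9-H9 (0.18), 2.49 Å for O9-O6 (0.01).

From the point at 99% of that stretch the energy has 17.8 kcal/mol yet to fall to the minimum at the product end of the path. The step comes with a -56.5 kcal/mol reaction energy at B3LYP-D3(BJ)/def2-SVP in the gas phase, in electronic energy, between the minima at the two ends of the path.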